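`C[N:9]1[C@H](C#N)[C@@H:8]1C`

A methyl group sits on N9, a second methyl group and the hydrogen H8 sit on C8, and the ring carbon bonded to both of these atoms carries the cyano group and one hydrogen of its own: `C[N:9]1[C@H](C#N)[C@@H:8]1C>>C[NH+:9]1[C@H](C#N)[C-:8]1C`. The class of this step gathers steps that start from one molecule, drawn from two public data sets and recomputed alike, in each of which, as here, a hydrogen-nitrogen bond forms and a carbon-hydrogen bond breaks. Membership goes by the changing bonds and by which of them share an atom, not by what else the molecule bears; the largest member has 9 non-hydrogen atoms. The reactant, `C[C@H:8]1[C@@H](C#N)[N:9]1C`, is an uncharged aziridine, a three-membered ring of one nitrogen and two carbons. N9 has three bonds, all to carbon: one to its methyl group and two within the ring. C8 has four bonds, to N9, to the ring carbon bearing the cyano group, to its methyl group and to H8, and the drawing fixes its configuration. In the same step, the C8-H8 bond breaks and the N9-H8 bond forms, between two atoms that are neighbours in the ring. The product, `C[C-:8]1[C@@H](C#N)[NH+:9]1C`, carries a formal positive charge on N9, which now has the former H8 as its fourth bond partner, and a formal negative charge on C8, which is left with three bonds and is drawn with an unspecified configuration. Gas phase, electronic energies, barriers from the minimum at the reactant end of the path; the geometries come from B3LYP-D3(BJ)/def2-SVP. -0.6 kcal/mol: by so much this step's barrier moves from B3LYP/def2-SVP, 80.2 kcal/mol, to B3LYP-D3(BJ)/def2-SVP, 79.6 kcal/mol. Its class, 223 steps computed alike, has a median of -0.2 kcal/mol for that change, with eight of ten from -0.6 kcal/mol to +0.2 kcal/mol: this step lies at the lower edge of that span. A small median move, -0.2 kcal/mol: the allowance is what to mind; for a next step of this class computed alike, add the class's median to its barrier at B3LYP/def2-SVP and allow 0.4 kcal/mol either way for the barrier at B3LYP-D3(BJ)/def2-SVP: eight of ten or more of the counted steps lay inside. Two distances for this step: 0.6 kcal/mol between its barriers at B3LYP/def2-SVP and at B3LYP-D3(BJ)/def2-SVP as they stand, 0.4 kcal/mol once the median is added (80.0 kcal/mol): the latter is within the allowance. This step belongs to the 223 steps counted.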